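Frontier orbitals come first for the step `CCC[C:7]#[N+:9][S-:6].N#CC[N:8]=[CH2:3]>>CCC[C:7]1=[N:9][S:6][N:8](CC#N)[CH2:3]1`, in which partner A is `CCC[C:7]#[N+:9][S-:6]`, which bears S6, C7 and N9, and partner B is `[CH2:3]=[N:8]CC#N`, which bears C3 and N8. Partner A has the HOMO of partner A at -5.7 eV at B3LYP-D3(BJ)/def2-SVP and the LUMO of partner A at -0.2 eV at B3LYP-D3(BJ)/def2-SVP. Partner B has the HOMO of partner B at -7.7 eV at B3LYP-D3(BJ)/def2-SVP and the LUMO of partner B at -0.9 eV at B3LYP-D3(BJ)/def2-SVP.

The step drawn here, read from left to right, is a 1,3-dipolar cycloaddition of a nitrile sulfide to an imine. This way round is one of two ways in which these two partners could add; calculation alone does not settle which way such partners take in an experiment.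

What has to change in the drawing? In partner A, C7 carries a propyl chain and is triply bonded to N9, and N9 bears S6. In partner B, C3 is a methylene end, doubly bonded to N8, and N8 carries a methylene group with a cyano group on it. Two bonds form, C7-C3 and S6-N8. The bond C3-N8 drops to a single bond, and C7-N9 is drawn as a double bond in the product. The product is a five-membered ring, with the propyl chain and the cyano-bearing group as its substituents.

How far apart are the atoms of the new bonds at the saddle point? The optimised structure has C7-C3 at 2.05 Å and S6-N8 at 2.60 Å at the transition state. In the ring these contacts end as C7-C3 at 1.53 Å at the product end of the path and S6-N8 at 1.77 Å.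

How much bonding is there at that separation? Here charges are IAO charges and bond orders are Wiberg bond orders in the IAO basis, at B3LYP-D3(BJ)/def2-SVP. The new bonds show a C7-C3 bond order of 0.40 at the transition state and an S6-N8 bond order of 0.29, while the old multiple bonds show a C7-N9 bond order of 2.09 and a C3-N8 bond order of 1.58.

Where between the two ends does this structure lie? C7-C3 has made 41% of its change in bond order, and S6-N8 has made 31% of its change in bond order. The two forming bonds have made 36% of their change in bond order on average, and the transition state is early.

Does the path stop at an intermediate on its way to the ring? The path has a single stage. The crossing has a single imaginary frequency of 428i cm-1, and in that motion C7-C3 makes up 85% of the stretching of the two forming bonds in the imaginary mode.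

Which partner gives electrons? Which pairing of the orbitals from the opening lies closer in energy? The gap from the HOMO of partner B to the LUMO of partner A at B3LYP-D3(BJ)/def2-SVP, 7.5 eV, is larger than the gap from the HOMO of partner A to the LUMO of partner B at B3LYP-D3(BJ)/def2-SVP, 4.7 eV. At the saddle point, partner A has given up 0.14 e of charge at the transition state, and partner B has taken up 0.14 e of charge at the transition state.

How high is the climb to this structure? For the energies, the level is ωB97X-D/def2-TZVP//B3LYP-D3(BJ)/def2-SVP in the gas phase, the energies are given in electronic energy and a barrier is counted from the complex of the two partners, unless something else is named. The calculation gives a barrier that comes to 21.4 kcal/mol above the complex of the two partners, in electronic energy at ωB97X-D/def2-TZVP//B3LYP-D3(BJ)/def2-SVP in the gas phase.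

What does it cost to bend each partner into shape, and what comes back as they interact? Split at the geometry level and counted from the separated molecules, the 18.8 kcal/mol of electronic energy to distort partner A, the 8.8 kcal/mol of electronic energy to distort partner B and the electronic interaction energy of -22.0 kcal/mol between them add up to the barrier of 5.6 kcal/mol in electronic energy above the separated molecules at B3LYP-D3(BJ)/def2-SVP in the gas phase.

Where does the step end, once the ring has closed? The path finishes with a -26.1 kcal/mol reaction energy between the minima at the two ends of the path, in electronic energy at ωB97X-D/def2-TZVP//B3LYP-D3(BJ)/def2-SVP in the gas phase.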